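`c1cc(/[N:4]=[CH:7]/[CH:8]=[N+:3]=[N-:2])co1`

Reading the drawing: a furan ring sits on the imine nitrogen N4, and the imine carbon C7 is bonded to C8, the carbon end of the diazo group, in `c1cc(/[N:4]=[CH:7]/[CH:8]=[N+:3]=[N-:2])co1>>c1cc(-[n:4]2[n:2][n:3][cH:8][cH:7]2)co1`. The step drawn here, read from left to right, is a ring closure of an alpha-diazoimine to a 1,2,3-triazole. The furan ring is attached to N4 through a ring carbon that stands one carbon away from the ring oxygen. C7 and C8 each carry one hydrogen and no other substituent. The diazo chain runs C8, N3, N2, with a formal plus charge on the inner nitrogen N3 and a formal minus charge on the terminal nitrogen N2. The one new bond is N4-N2, which forms between the imine nitrogen and the terminal diazo nitrogen and closes a five-membered ring of N4, N2, N3, C8 and C7. N4-C7 and C8-N3 drop to single bonds, and C7-C8 rises to a double bond. The product carries no formal charges. A barrier is counted from the minimum at the reactant end of the path; nothing was optimised in a solvent model: the gas-phase geometries are kept, and the energy in such a model is computed on them as they are; all barriers rest on electronic energies from B3LYP-D3(BJ)/def2-SVP. This step's barrier is 7.9 kcal/mol in the gas phase and 8.8 kcal/mol in a conductor-like polarizable continuum model of acetonitrile: the change of medium shifts the barrier by +0.9 kcal/mol. Across the 39 steps counted in this class, this change of medium moves the barrier by +0.8 kcal/mol in the median; +0.7 kcal/mol to +1.0 kcal/mol covers eight of ten steps; this step is one of the counted; it lies within that span. When a further step of the class is taken up, the estimate of the barrier in the conductor-like model of acetonitrile is the value in the gas phase plus 0.8 kcal/mol; that estimate has a margin of 0.2 kcal/mol, the farthest that the span runs from its median; the margin is on the shift alone, not on how true the continuum model is. Worked through for this step, 7.9 kcal/mol plus 0.8 kcal/mol equals 8.7 kcal/mol, while the conductor-like model of acetonitrile gives 8.8 kcal/mol, and that leaves 0.1 kcal/mol, inside the margin; without the 0.8 kcal/mol of the rule the gap is 0.9 kcal/mol.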